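The azide `N#CC[N:8]=[N+:4]=[N-:3]` is a chain of three nitrogen atoms, N8, N4 and N3. N8 carries a methylene group, and that methylene carries a cyano group. As drawn, N4 bears a positive formal charge, N3 bears a negative one, and N3 is the terminal atom of the chain. The alkyne `CS[C:7]#[CH:9]` has a triple bond between C7 and C9: C7 carries a sulfur atom with a methyl group on it, and C9 carries a hydrogen. The product is `CS[c:7]1[n:3][n:4][n:8](CC#N)[cH:9]1`. The step drawn here, read from left to right, is a 1,3-dipolar cycloaddition of an azide to an alkyne.

Which atoms become joined? Two bonds form. N8-C9 links the substituted nitrogen of the azide to the hydrogen-bearing carbon of the alkyne, and N3-C7 links the terminal nitrogen to the sulfur-bearing carbon. These two bonds close a five-membered ring of C7, N3, N4, N8 and C9.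

What is gone on the product side? No bond between labelled atoms breaks. C9-C7, triple in the alkyne, is a ring bond in the product, and N4-N3, drawn double in the azide, is a ring bond as well. The formal charges on N4 and N3 are gone, and the product is drawn uncharged.

Each reaction energy is taken between the separate, relaxed molecules of the two sides; all energies are electronic energies in the gas phase; the geometries come from B3LYP-D3(BJ)/def2-SVP and stay the same at both levels.

From B3LYP-D3(BJ)/def2-SVP to B3LYP-D3(BJ)/def2-TZVP this step's reaction energy goes from -73.9 kcal/mol to -65.3 kcal/mol: a shift of +8.6 kcal/mol.

In this class, with 427 steps counted, the shift has a median of +8.2 kcal/mol, eight of ten from +7.1 kcal/mol to +9.3 kcal/mol; among those counted, this step lies inside that span.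

On a further step of the class, the class's rule gives its reaction energy at B3LYP-D3(BJ)/def2-TZVP as the one at B3LYP-D3(BJ)/def2-SVP plus 8.2 kcal/mol, allowing 1.1 kcal/mol, that span's farthest reach from its median; the margin is on the shift between the two levels alone, not on how accurate either level is.

On this step: -73.9 kcal/mol plus 8.2 kcal/mol gives -65.7 kcal/mol, where B3LYP-D3(BJ)/def2-TZVP gives -65.3 kcal/mol; 0.4 kcal/mol apart, inside the margin.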